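I need the bonds of `Cc1cc[c:2]([N:7]=[N+:6]=[N-:8])[n:3]c1>>Cc1cc[c:2]2[n:7][n:6][n:8][n:3]2c1`. N3-N8 forms, and C2-N7 gains double-bond character. On the drawn structures, nothing breaks. Now I read the left side. The azide chain sits on C2, with N7 attached to the ring, N6 in the middle and N8 at the end. N3 is the ring nitrogen next to C2. So the end of the chain has to bond to N3. The product keeps the six-membered ring and carries a new five-membered ring fused to it. The methyl group takes no part in the bond changes.

As drawn, from left to right, this step is an azide-tetrazole ring closure.

Now the energy. There is one step, with one saddle point and a minimum on each side, all optimised at B3LYP-D3(BJ)/def2-SVP. I hold those geometries and take every other level as a single point on them. What follows is electronic energy at B3LYP-D3(BJ)/def2-SVP in the gas phase wherever nothing else is named, with each barrier counted from the reactant at its lowest located minimum. How high is the barrier at the geometry's own level? The calculation gives a 20.3 kcal/mol barrier in electronic energy above the reactant at its lowest located minimum at B3LYP-D3(BJ)/def2-SVP in the gas phase.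

What do the other levels give for this saddle point? I go one functional after another, and inside a functional one basis set after another. I start with the level that keeps the functional of the geometry and takes another basis set. There I get a 17.6 kcal/mol barrier in electronic energy above the reactant at its lowest located minimum at B3LYP-D3(BJ)/6-31G(d)//B3LYP-D3(BJ)/def2-SVP in the gas phase. Another functional on the home basis set brings a 20.6 kcal/mol barrier in electronic energy above the reactant at its lowest located minimum at PBE0-D3(BJ)/def2-SVP//B3LYP-D3(BJ)/def2-SVP in the gas phase. A third functional on that basis set brings a 21.7 kcal/mol barrier in electronic energy above the reactant at its lowest located minimum at ωB97X-D/def2-SVP//B3LYP-D3(BJ)/def2-SVP in the gas phase. Its partner with a second basis set comes out with a 20.7 kcal/mol barrier in electronic energy above the reactant at its lowest located minimum at ωB97X-D/6-311+G(d,p)//B3LYP-D3(BJ)/def2-SVP in the gas phase. The remaining level on my list has a 22.3 kcal/mol barrier in electronic energy above the reactant at its lowest located minimum at M06-2X/6-311+G(d,p)//B3LYP-D3(BJ)/def2-SVP in the gas phase.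

Now the two ends of the step. Where does the product side land against the reactant? The geometry's own level has a reaction energy of 0.7 kcal/mol in electronic energy between the separate, relaxed molecules of the two sides at B3LYP-D3(BJ)/def2-SVP in the gas phase. In the same order, I write down a reaction energy of -2.7 kcal/mol in electronic energy between the separate, relaxed molecules of the two sides at B3LYP-D3(BJ)/6-31G(d)//B3LYP-D3(BJ)/def2-SVP in the gas phase. The second functional brings a reaction energy of -3.6 kcal/mol in electronic energy between the separate, relaxed molecules of the two sides at PBE0-D3(BJ)/def2-SVP//B3LYP-D3(BJ)/def2-SVP in the gas phase. The third, on the home basis set, brings a reaction energy of -3.4 kcal/mol in electronic energy between the separate, relaxed molecules of the two sides at ωB97X-D/def2-SVP//B3LYP-D3(BJ)/def2-SVP in the gas phase. Its partner has a reaction energy of -4.0 kcal/mol in electronic energy between the separate, relaxed molecules of the two sides at ωB97X-D/6-311+G(d,p)//B3LYP-D3(BJ)/def2-SVP in the gas phase. My list closes with a reaction energy of -3.2 kcal/mol in electronic energy between the separate, relaxed molecules of the two sides at M06-2X/6-311+G(d,p)//B3LYP-D3(BJ)/def2-SVP in the gas phase.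

How far does each barrier stand from the home value? I keep the same order. For the other basis set, set against B3LYP-D3(BJ)/def2-SVP, B3LYP-D3(BJ)/6-31G(d)//B3LYP-D3(BJ)/def2-SVP lowers the barrier, counted from the reactant at its lowest located minimum, by 2.8 kcal/mol, both in electronic energy in the gas phase. For the second functional, set against B3LYP-D3(BJ)/def2-SVP, PBE0-D3(BJ)/def2-SVP//B3LYP-D3(BJ)/def2-SVP moves the barrier, counted from the reactant at its lowest located minimum, by 0.2 kcal/mol, which counts as about the same, both in electronic energy in the gas phase. Then the third functional, set against B3LYP-D3(BJ)/def2-SVP, ωB97X-D/def2-SVP//B3LYP-D3(BJ)/def2-SVP raises the barrier, counted from the reactant at its lowest located minimum, by 1.4 kcal/mol, both in electronic energy in the gas phase. Then its partner, set against B3LYP-D3(BJ)/def2-SVP, ωB97X-D/6-311+G(d,p)//B3LYP-D3(BJ)/def2-SVP moves the barrier, counted from the reactant at its lowest located minimum, by 0.4 kcal/mol, which counts as about the same, both in electronic energy in the gas phase. I end my list here: set against B3LYP-D3(BJ)/def2-SVP, M06-2X/6-311+G(d,p)//B3LYP-D3(BJ)/def2-SVP raises the barrier, counted from the reactant at its lowest located minimum, by 1.9 kcal/mol, both in electronic energy in the gas phase.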